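Start with the bonds that have to be made and broken, called by their atom labels, and read them off this reaction: `C/[N:3]=[CH:4]/C.[OH:9][CH2:2][CH3:8]>>[O:9]=[CH2:2].C[NH:3][CH:4](C)[CH3:8]`. Its class: steps of two public data sets, computed anew, in which bonds between the same elements form, break and change their order in the same pattern.

What do you have on the left? One molecule is the imine `C/[CH:4]=[N:3]/C`: N3 carries a methyl group and a double bond to C4, and C4 carries a methyl group of its own and one hydrogen. The other is ethanol, `[CH3:8][CH2:2][OH:9]`: O9 carries the hydrogen H9 and is joined to the methylene carbon C2, and C2 carries the methyl carbon C8. Neither molecule has a ring or a formal charge.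

What has to be made? C8-C4 forms, a new carbon-carbon bond. H9-N3 forms as well, a new bond from the nitrogen to the hydrogen that sat on the oxygen. And what has to go? C2-C8 breaks, which takes the methyl carbon away from the methylene carbon. O9-H9 breaks, which takes the hydrogen away from the oxygen. Two further bonds change their order. C2-O9 rises to a double bond. C4-N3 drops to a single bond. Now count the atoms that these six changes touch: N3, C4, C8, C2, O9 and H9. At the saddle point those reacting atoms form a ring of six atoms, running N3, C4, C8, C2, O9, H9 and back to N3.

And what comes out? One product is formaldehyde, `[CH2:2]=[O:9]`, with O9 doubly bonded to C2. The other is the secondary amine `C[NH:3][CH:4](C)[CH3:8]`: N3 now bears the former H9, and C4 now bears two methyl groups, the one it had and C8.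

The geometries come from B3LYP-D3(BJ)/def2-SVP; the barriers, electronic energies in the gas phase, count from the separated molecules. At B3LYP/def2-SVP this step's barrier is 62.0 kcal/mol, at B3LYP-D3(BJ)/def2-SVP 54.4 kcal/mol: a move by -7.6 kcal/mol. Eight of ten of the 130 steps of its class computed alike show a move between -8.1 kcal/mol and -5.5 kcal/mol, with a median of -6.7 kcal/mol: this step lies inside that span. In eight of ten or more of these steps the class's median, added to the barrier at B3LYP/def2-SVP, gave the barrier at B3LYP-D3(BJ)/def2-SVP to within 1.4 kcal/mol: on a next step of the class computed alike allow for that much. For this step the sum is 55.3 kcal/mol and the barrier at B3LYP-D3(BJ)/def2-SVP 54.4 kcal/mol: 0.9 kcal/mol apart, within the allowance; with nothing added the two barriers lie 7.6 kcal/mol apart; this step is one of the 130 steps counted.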